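`C=[CH:4]C.[H]/N=[C:6](\C)[N:2](C)N`

Of the bonds C6-C4, N2-H4, C4-H4 and N2-C6, which have to be made and which broken in `C=[CH:4]C.[H]/N=[C:6](\C)[N:2](C)N>>C[NH:2]N.[H]/N=[C:6](\C)[C:4](=C)C`, and what barrier does this step carry? This step is classed by the bonds that change in it: a carbon-carbon bond forms, a hydrogen-nitrogen bond forms, a carbon-hydrogen bond breaks and a carbon-nitrogen bond breaks; the other members are steps that start from two molecules, taken from a public data set and computed anew, that share this pattern. The class takes in which changing bonds share an atom and leaves out all else in a structure; in size the members go up to 10 non-hydrogen atoms. Propene, `C=[CH:4]C`, brings C4, its central carbon, which carries a methyl group, the hydrogen H4 and a double bond to the methylene end. The other molecule, `[H]/N=[C:6](\C)[N:2](C)N`, is an amidine with an amino group on one of its nitrogens. Its C6 carries a methyl group, a double bond to an imine nitrogen that bears one hydrogen, and a single bond to N2. N2 carries a methyl group and that amino group as well as C6. At the carbon of propene, C4-H4 breaks and C6-C4 forms; at the nitrogen, N2-C6 breaks and N2-H4 forms. At the saddle point C4, H4, N2 and C6 form a ring of four atoms. Of the products, `C[NH:2]N` is methylhydrazine, with the former H4 on N2 where C6 stood, and `[H]/N=[C:6](\C)[C:4](=C)C` is an imine whose C6 is now bonded to C4, the alkene carbon that bore H4. The two barriers told here count from the separated molecules; in this class two molecules meet at the saddle point; all at B3LYP-D3(BJ)/def2-SVP, geometries and harmonic frequencies too, as ideal gases at 298.15 K and 1 atm each. Zero-point energy, thermal enthalpy and entropy all change on the way up; the first two changes, and minus the temperature times the third, make the electronic barrier a free energy of activation. This step's barrier: 72.1 kcal/mol in electronic energy, 84.3 kcal/mol in free energy; the correction is +12.2 kcal/mol. At the saddle point the two partners travel and tumble as one body; the free motion that is lost shows in the entropy term, +13.5 kcal/mol by itself. +9.7 kcal/mol is the median correction over 130 of the class's steps, and +8.3 kcal/mol to +11.2 kcal/mol holds four in five of them; the step told here lies over that range. The rule to carry over: electronic barrier plus 9.7 kcal/mol gives the barrier in free energy, within 1.5 kcal/mol for at least four in five counted steps. This step's own sum, 81.8 kcal/mol, misses the computed 84.3 kcal/mol by 2.5 kcal/mol: outside the margin.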